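`CC(=O)[N-:2][N+:7](C)=[CH2:8].N#CC[C:4]#[CH:9]`

The forecaster thought first of the three-atom chain C8, N7, N2 as a dipole. Look at the structures with me: `CC(=O)[N-:2][N+:7](C)=[CH2:8].N#CC[C:4]#[CH:9]>>CC(=O)[N:2]1[N:7](C)[CH2:8][CH:9]=[C:4]1CC#N`. As drawn, from left to right, this step is a 1,3-dipolar cycloaddition of an azomethine imine to an alkyne. Partner A is `[CH2:8]=[N+:7](C)[N-:2]C(C)=O`, which bears N2, N7 and C8, and partner B is `[CH:9]#[C:4]CC#N`, which bears C4 and C9.

Which group sits where? N2 carries the acetyl group and the formal negative charge. N7 carries a methyl group and the formal positive charge, and C8 is the methylene end of the chain. In the alkyne, C9 is the terminal carbon and C4 is the internal one, with the cyanomethyl group on C4. Two bonds form, C8-C9 and N2-C4, while C8-N7 drops to a single bond and C9-C4 drops from a triple to a double bond. The drawn product is a five-membered ring with two neighbouring nitrogens.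

What can you reason out from that alone? The forecaster reasoned that the acetyl group would pull electron density away from N2, and so mistook C8 for the nucleophilic end of the chain, which in an azomethine imine is the terminal nitrogen, N2. It expected the cyanomethyl group to make C9 the alkyne carbon most willing to accept a nucleophile. On that reasoning, both effects should point the same way, with C8-C9 the shorter forming bond at the transition state and N2-C4 the longer one.

And the barrier? The forecaster reasoned that the linear alkyne would have to bend toward a vinylic shape and that N2 would give up some conjugation with the acetyl group. Against that, it judged the dipole to be reactive and the terminal alkyne to be open to attack. It judged the barrier above the complex of the two partners from that balance. It pictured a transition state about midway along the path, with both forming bonds still beyond single-bond length and the triple bond partly bent.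

Now turn to the calculation, and begin with geometry. How long are the forming bonds? The optimised structure has C8-C9 measuring 2.34 Å at the transition state, and the forecast of 2.15 Å for C8-C9 is 0.19 Å shorter than the calculated value. Then comes N2-C4 measuring 2.31 Å, and the forecast of 2.45 Å for N2-C4 is 0.14 Å longer than the calculated value and counts as a hit. For scale, the path ends with C8-C9 measuring 1.51 Å at the product end of the path and N2-C4 measuring 1.42 Å. And the course of the bonds between those two points? Along the path the bonds change in one stage.

How far have the bonds come at the top of the path? Charges are IAO charges and bond orders are Wiberg bond orders in the IAO basis, at B3LYP-D3(BJ)/def2-SVP. The optimised structure carries a C8-C9 bond order of 0.26 at the transition state and an N2-C4 bond order of 0.21. On the other side of the ledger stand a C8-N7 bond order of 1.45 and a C9-C4 bond order of 2.59. In terms of progress, C8-C9 has covered 26% of the way to its product bond order, and N2-C4 has covered 21% of the way to its product bond order. On average the two forming bonds stand at 23% of their change in bond order. The blind forecast that the transition state would be central does not hold: this is an early transition state.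

What about the electrons? Look at the frontier orbitals of each partner in turn. Partner A has the HOMO of partner A at -6.1 eV at B3LYP-D3(BJ)/def2-SVP and the LUMO of partner A at -1.8 eV at B3LYP-D3(BJ)/def2-SVP. Partner B has the HOMO of partner B at -8.1 eV at B3LYP-D3(BJ)/def2-SVP and the LUMO of partner B at 0.0 eV at B3LYP-D3(BJ)/def2-SVP. Pair them crosswise and you get the following comparison: the gap from the HOMO of partner A to the LUMO of partner B at B3LYP-D3(BJ)/def2-SVP, 6.1 eV, and the gap from the HOMO of partner B to the LUMO of partner A at B3LYP-D3(BJ)/def2-SVP, 6.3 eV, are about the same. On the atoms of the chain, the path opens with N2 with a charge of -0.37 e at the reactant end of the path and C8 with a charge of -0.18 e. The corresponding values further on are N2 with a charge of -0.31 e at the transition state and C8 with a charge of -0.16 e. On the alkyne, you start from C9 with a charge of -0.23 e at the reactant end of the path and C4 with a charge of -0.01 e. There you arrive at C9 with a charge of -0.26 e at the transition state and C4 with a charge of 0.03 e.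

Now the energy, and with it the convention for what follows: energies are given in free energy (low modes after Grimme, 1 atm) at ωB97M-V/def2-TZVP//B3LYP-D3(BJ)/def2-SVP in the gas phase and a barrier is counted from the complex of the two partners, unless something else is named. What does the whole step deliver? The calculation arrives at a reaction energy of -64.1 kcal/mol in free energy (low modes after Grimme, 1 atm) between the minima at the two ends of the path at ωB97M-V/def2-TZVP//B3LYP-D3(BJ)/def2-SVP in the gas phase. And what does it cost to reach the top? Partner A demands 23.1 kcal/mol of electronic energy to distort partner A into its transition-state shape at B3LYP-D3(BJ)/def2-SVP in the gas phase. Partner B demands 7.7 kcal/mol of electronic energy to distort partner B into its transition-state shape at B3LYP-D3(BJ)/def2-SVP in the gas phase. Against these stands an electronic interaction energy of -22.3 kcal/mol between the two distorted partners at the transition state at B3LYP-D3(BJ)/def2-SVP in the gas phase. The 23.1 kcal/mol of electronic energy to distort partner A, the 7.7 kcal/mol of electronic energy to distort partner B and the electronic interaction energy of -22.3 kcal/mol between them add up to the barrier of 8.5 kcal/mol in electronic energy above the separated molecules at B3LYP-D3(BJ)/def2-SVP in the gas phase. How high, then, is the climb from the complex? The answer is a barrier that comes to 12.2 kcal/mol in free energy (low modes after Grimme, 1 atm) above the complex of the two partners at ωB97M-V/def2-TZVP//B3LYP-D3(BJ)/def2-SVP in the gas phase. The blind forecast of 18.0 kcal/mol for the barrier in free energy (low modes after Grimme, 1 atm) above the complex of the two partners at ωB97M-V/def2-TZVP//B3LYP-D3(BJ)/def2-SVP in the gas phase lies 5.8 kcal/mol over the calculated value.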